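Let us begin with what the forecaster has in front of it: two drawn molecules, a drawn product, the list of bonds that change, the level and the medium, and what is being asked. What it lacks is every number of the calculation, whether an energy, a length, a bond order or a charge. We put the same reaction on the board: `O=[C:5]=[CH:3]Cl.Fc1ccc([CH:4]=[O:6])cc1>>O=[C:5]1[C@@H:3](Cl)[C@H:4](c2ccc(F)cc2)[O:6]1`. Partner A is `O=[C:5]=[CH:3]Cl`, which bears C3 and C5, and partner B is `[O:6]=[CH:4]c1ccc(F)cc1`, which bears C4 and O6. Let us read the drawings slowly. The product holds a four-membered ring, with the chlorine on one ring carbon and the fluorophenyl group on the next. Two bonds form, C3-C4 and C5-O6. C3-C5 drops to a single bond, and C4-O6 drops to a single bond.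

Now let us follow the forecaster's line of thought. The forecaster reasoned that C5 would be the electrophilic end of partner A, with the chlorine on C3 sharpening its positive character. It reasoned that O6 would be the nucleophilic end of partner B. From that, one would expect a strongly uneven transition state, with the C5-O6 contact approaching a bonding distance and C3-C4 still long. The forecaster judged that the transition state as a whole would be central. The forecaster argued that two neutral molecules drawn into a tight arrangement would pay an entropic penalty on top of the electronic barrier. The free-energy barrier should then carry both costs.

With that on the board, we turn to the calculation. The path runs in one stage. Let us take the finished ring as our reference: it has C3-C4 at 1.55 Å at the product end of the path and C5-O6 at 1.37 Å. Now we step back along the path, where the optimised structure has C3-C4 at 2.57 Å at the transition state. The forecast of 2.30 Å for C3-C4 came out 0.27 Å too short. At the oxygen end of the ring we find C5-O6 at 1.62 Å. The forecast of 1.85 Å for C5-O6 came out 0.23 Å too long.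

Lengths alone leave us wanting a second measure. For what comes next, the charges are IAO charges and the bond orders are of Wiberg's kind, in the IAO basis, at B3LYP-D3(BJ)/def2-SVP. How far have the two new bonds come? The computed structure carries a C3-C4 bond order of 0.20 at the transition state and a C5-O6 bond order of 0.59. Beside these two stand a C3-C5 bond order of 1.36 and a C4-O6 bond order of 1.37. C3-C4 has covered 21% of the way to its product bond order, and C5-O6 has covered 55% of the way to its product bond order. On average the two forming bonds stand at 38% of their change in bond order, and the calculation adds a synchronicity of 0.55 at the transition state. Where, then, does the saddle point lie on the path? The blind forecast that the transition state would be central does not hold: the saddle point is early. On the sequence of the two contacts, along the path C5-O6 changes before C3-C4.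

Let us look at where the charge sits, taking each atom at both points of the path. For the aldehyde oxygen we compare -0.40 e on O6 at the reactant end of the path with -0.31 e on O6 at the transition state. For the carbon it is bonded to, we compare 0.25 e on C4 at the reactant end of the path with 0.18 e on C4 at the transition state. Between the two molecules, partner A has taken up 0.15 e of charge at the transition state.

That leaves the energies. Energies are given in free energy (low modes after Grimme, 1 M) at PBE0-D3(BJ)/def2-SVP//B3LYP-D3(BJ)/def2-SVP in the gas phase, unless something else is named, and a barrier is counted from the separated molecules. For the step as a whole, the calculation gives a -24.5 kcal/mol reaction energy in free energy (low modes after Grimme, 1 M) between the separate, relaxed molecules of the two sides at PBE0-D3(BJ)/def2-SVP//B3LYP-D3(BJ)/def2-SVP in the gas phase. On the orbital side of the board, the gap from the HOMO of partner A to the LUMO of partner B at B3LYP-D3(BJ)/def2-SVP, 4.6 eV, is smaller than the gap from the HOMO of partner B to the LUMO of partner A at B3LYP-D3(BJ)/def2-SVP, 5.1 eV. What does it cost to bring each molecule into the shape it has at the saddle point? The electronic distortion energy of partner B at B3LYP-D3(BJ)/def2-SVP in the gas phase, 5.0 kcal/mol, is smaller than that of partner A, 22.6 kcal/mol. Opposite those two costs we write an electronic interaction energy of -18.7 kcal/mol between the two distorted partners at the transition state at B3LYP-D3(BJ)/def2-SVP in the gas phase. The 22.6 kcal/mol of electronic energy to distort partner A, the 5.0 kcal/mol of electronic energy to distort partner B and the electronic interaction energy of -18.7 kcal/mol between them add up to the barrier of 8.9 kcal/mol in electronic energy above the separated molecules at B3LYP-D3(BJ)/def2-SVP in the gas phase. Last comes the climb itself, which stands at a 20.0 kcal/mol barrier in free energy (low modes after Grimme, 1 M) above the separated molecules at PBE0-D3(BJ)/def2-SVP//B3LYP-D3(BJ)/def2-SVP in the gas phase. The blind forecast of 32.0 kcal/mol for the barrier in free energy (low modes after Grimme, 1 M) above the separated molecules at PBE0-D3(BJ)/def2-SVP//B3LYP-D3(BJ)/def2-SVP in the gas phase came out 12.0 kcal/mol too high.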